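Bonds to make and break in `C[C:4]1=[CH:2][CH2:8][CH:10]=[C:11](c2ccoc2)[CH2:3]1>>C[c:4]1[cH:2][cH:8][cH:10][c:11](-c2ccoc2)[cH:3]1.[H][H]`: H8-H3 forms, while H8-C8 and C3-H3 break. The step drawn here, read from left to right, is a loss of dihydrogen from a cyclohexa-1,4-diene to an arene. Notes on the diene: it is a six-membered carbon ring, and C8 and C3 are its two methylene carbons, across the ring from each other. H8 and H3 start on these different carbons. C8 sits between C2 and C10, each of which carries one hydrogen. C3 sits between C4 and C11, and neither of those has a hydrogen: C4 bears the methyl group and C11 bears a furan ring, joined through a carbon that is not next to the furan oxygen. C2-C4 and C11-C10 are the drawn double bonds; C8-C2, C8-C10, C4-C3 and C3-C11 are drawn single. The arene product has the methyl group and the furan ring meta on a benzene ring, with C3 as the ring carbon between them, and C3 and C8 each hold one hydrogen there. The zero of every barrier is the reactant at its lowest located minimum; one level serves throughout, B3LYP-D3(BJ)/def2-SVP, and the energies are electronic; every structure stays as optimised in the gas phase; a solvent model changes the energy alone. This step's barrier is 47.5 kcal/mol in the gas phase and 47.0 kcal/mol in a conductor-like polarizable continuum model of acetonitrile: a change of -0.5 kcal/mol. Taking the 117 counted steps of the class together, this change of medium moves the barrier by -0.3 kcal/mol in the median; -0.5 kcal/mol to -0.1 kcal/mol covers eight of ten steps; this step is one of the counted; it lies at the lower edge of that span. For a further step that belongs to this class, its barrier in the gas phase less 0.3 kcal/mol stands for the one in the conductor-like model of acetonitrile, plus or minus 0.2 kcal/mol (so far does the span reach from its median); the margin takes up the spread of the shift: how near a continuum model comes to a real solvent is another matter; more than half of the median shift is margin here (0.2 kcal/mol of 0.3 kcal/mol): the direction carries to a further step, the size much less so. Worked through for this step, 47.5 kcal/mol less 0.3 kcal/mol equals 47.2 kcal/mol; the barrier computed in the conductor-like model of acetonitrile is 47.0 kcal/mol; the two lie 0.2 kcal/mol apart, inside the margin; had nothing been taken off, 0.5 kcal/mol would lie between the two.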